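`CCC(=O)[C:9]#[N+:8][S-:4].CC(C)(C)[C:5]#[CH:7]`

On C9 of `CCC(=O)[C:9]#[N+:8][S-:4]` stands a propanoyl group, an ethyl group on a carbonyl carbon, and that carbonyl carbon is bonded directly to C9. The reacting atom at the other end of this molecule, S4, bears no substituent and carries a formal negative charge. Between C9 and S4 lies N8, which bears no substituent either and carries a formal positive charge. The other reactant is tert-butylacetylene, `CC(C)(C)[C:5]#[CH:7]`. Its C5 bears a tert-butyl group, bonded through the central quaternary carbon of that group, and its C7 bears a single hydrogen.

Two new bonds join the molecules: C9-C7 forms between the carbon bearing the propanoyl group and the carbon bearing the hydrogen, and S4-C5 forms between the sulfur and the carbon bearing the tert-butyl group. C9-N8 and C7-C5, each drawn as a triple bond in its reactant, become bonds of the new ring.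

The product, `CCC(=O)[c:9]1[n:8][s:4][c:5](C(C)(C)C)[cH:7]1`, is an isothiazole. Its five-membered ring holds three carbons, one nitrogen and one sulfur, with the nitrogen and the sulfur bonded to each other. The propanoyl group stays on C9, now a ring carbon bonded to N8 and C7. The tert-butyl group stays on C5, now a ring carbon bonded to S4 and C7. C7 keeps its hydrogen and stands between the two substituted ring carbons. The product is drawn neutral, with its ring nitrogen and sulfur free of substituents.

As drawn, this reaction is a 1,3-dipolar cycloaddition of a nitrile sulfide to an alkyne; a card of that class is counted over 41 such reactions that we have computed ourselves, each with a path that joins its two ends; all of them are computed here along the path that bonds the substituted carbon of the alkyne to the sulfur end of the dipole, and pair a nitrile sulfide with a terminal alkyne. A barrier counts from the separated molecules; all energies are electronic, at ωB97M-V/def2-TZVP//B3LYP-D3(BJ)/def2-SVP in the gas phase. From 5.6 kcal/mol to 11.5 kcal/mol run the middle eight tenths of the card's barriers; the median of all is 8.4 kcal/mol. Tried on its own members, each left out in turn, the median of the others misses the calculated barrier by 1.9 kcal/mol on the mean; 44% of these estimates lie within two kcal/mol. For this reaction the estimate, the median of the other members, is 8.5 kcal/mol. Calculated, the barrier is 7.1 kcal/mol. This barrier lies inside the span in which eight of ten of the card's barriers lie. At 1.4 kcal/mol too high, the estimate's miss is about as large as the card's mean error of 1.9 kcal/mol. At the saddle point, C9-C7 measures 2.16 Å to 2.36 Å in eight of ten of the card's reactions, 2.24 Å by the card's estimate and 2.10 Å in the calculation; S4-C5 measures 2.71 Å to 3.32 Å in eight of ten of the card's reactions, 2.84 Å by the card's estimate and 3.48 Å in the calculation. The saddle point is early, judged by how far the bond changes have come.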